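Let us start with what sits on the reacting atoms in this reaction: `[CH:5]#[N+:8][CH2-:9].CC(C)[C:7]#[CH:3]>>CC(C)[C:7]1=[CH:3][CH2:9][N:8]=[CH:5]1`. Begin with the alkyne, `CC(C)[C:7]#[CH:3]`. C7 carries an isopropyl group, and C3 carries a single hydrogen. What about the other partner, `[CH:5]#[N+:8][CH2-:9]`? There N8 stands between two carbons. C5 carries one hydrogen and is drawn with a triple bond to N8. C9 is a methylene end with two hydrogens. You also see formal charges on this partner: plus on N8, minus on C9.

The step drawn here, read from left to right, is a 1,3-dipolar cycloaddition of a nitrile ylide to an alkyne.

Now read the drawing for the bonds. Which ones form? C5-C7 forms, and C9-C3 forms. So C5 is joined to the carbon with the isopropyl group, and C9 is joined to the carbon with the hydrogen. C7-C3 and C5-N8 are each drawn triple on the left and double on the right. Is anything lost? No bond is drawn as breaking, and every atom of the two partners is still there on the right.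

The product, `CC(C)[C:7]1=[CH:3][CH2:9][N:8]=[CH:5]1`, holds a five-membered ring. Walk round it and you meet C7, C3, C9, N8 and C5 in turn. The isopropyl group stays on C7, and N8 and C9 carry no formal charge on this side. That much you get from the structures alone. The height of the barrier and the place of the transition state are still open, so we now walk along the path.

For what comes next, energies are given in electronic energy at B3LYP-D3(BJ)/def2-SVP in the gas phase and a barrier is counted from the complex of the two partners, unless something else is named. Also, bond orders are Wiberg bond orders in the IAO basis.

Put your eye on two pairs of atoms, C5 with C7 and C9 with C3. 1% of the way along the stretch of the path in which the bonds change, the electronic energy at B3LYP-D3(BJ)/def2-SVP in the gas phase lies 7.7 kcal/mol above the complex of the two partners; C5-C7 measures 2.75 Å (bond order 0.06), C9-C3 measures 2.73 Å (0.05).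

Now go to the top of the climb. How high is the barrier? The calculation finds a barrier of 12.0 kcal/mol in electronic energy above the complex of the two partners at B3LYP-D3(BJ)/def2-SVP in the gas phase. Beside it stands a barrier of 13.2 kcal/mol in electronic energy above the complex of the two partners at ωB97M-V/def2-TZVP//B3LYP-D3(BJ)/def2-SVP in the gas phase.

Where does the transition state lie? The transition state comes at 27% of the stretch of the path in which the bonds change. And how far have the two forming bonds got there? At the transition state the two forming bonds stand, on average, at 20% of their change in bond order; under 40% counts as early and over 60% as late, so it is early; the per cent of the stretch measures something else, the place on the way. Along the path the bonds change in one stage.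

Go on over the top, and look again at C5-C7 and C9-C3. 75% of the way along the stretch of the path in which the bonds change, the electronic energy at B3LYP-D3(BJ)/def2-SVP in the gas phase lies 34.5 kcal/mol below the complex of the two partners; C5-C7 measures 1.91 Å (bond order 0.82), C9-C3 measures 1.87 Å (0.86).

From the point at 75% of that stretch the energy has 52.6 kcal/mol yet to fall to the minimum at the product end of the path. The step has a reaction energy that comes to -87.1 kcal/mol in electronic energy between the minima at the two ends of the path at B3LYP-D3(BJ)/def2-SVP in the gas phase.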